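We begin with what the forecaster has in front of it: the structures, the bonds that change, the level, the medium and the question, and no number of the calculation at all. Let us put the step on the board.

`CC(C)[C:6]1=[CH:5][C:8](=O)[C@@H:9]1[Si](C)(C)C>>CC(C)/[C:6]([CH:5]=[C:8]=O)=[CH:9]\[Si](C)(C)C`

Let us read the drawing slowly. The reactant is a four-membered ring with a carbonyl group in it. The isopropyl group stands on C6, and the trimethylsilyl group stands on C9, next to the carbonyl carbon C8. On the right the ring is gone: C8-C9 breaks, C8-C5 rises to a double bond, C6-C9 rises to a double bond, and C5-C6 drops to a single bond.

The step drawn here, read from left to right, is an electrocyclic ring opening of a cyclobutenone to a vinylketene.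

Now we follow the forecaster, who has only this drawing to go on. The forecaster reasoned that the whole difficulty would lie in stretching C8-C9 far enough for the ring to twist. It reasoned that the trimethylsilyl group on C9 would rotate outward from the forming ketene. It expected the barrier for this rotation to lie below that of an unsubstituted cyclobutenone. The forecaster thought that the carbonyl at C8 would also lower the barrier of the opening. The forecaster assumed that the two ends of the path would lie close in energy. The transition state should then sit near the middle of the path. At that point C8-C9 should be stretched past a normal single bond and should stop short of a broken one. Then the forecaster judged the barrier by starting from a typical cyclobutenone opening and allowing a decrease for the outward rotation.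

Now we turn to the calculation, and we take the energies to begin with. Energies are given in free energy (harmonic, 1 atm) at ωB97M-V/def2-TZVP//B3LYP-D3(BJ)/def2-SVP in the gas phase, unless something else is named, and a barrier is counted from the minimum at the reactant end of the path.

How high is the climb? The calculation gives a 27.2 kcal/mol barrier in free energy (harmonic, 1 atm) above the minimum at the reactant end of the path at ωB97M-V/def2-TZVP//B3LYP-D3(BJ)/def2-SVP in the gas phase. The blind forecast of 26.0 kcal/mol for the barrier in free energy (harmonic, 1 atm) above the minimum at the reactant end of the path at ωB97M-V/def2-TZVP//B3LYP-D3(BJ)/def2-SVP in the gas phase lies 1.2 kcal/mol under the calculated value and counts as a hit.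

For the step as a whole we write down a reaction energy of 1.1 kcal/mol in free energy (harmonic, 1 atm) between the minima at the two ends of the path at ωB97M-V/def2-TZVP//B3LYP-D3(BJ)/def2-SVP in the gas phase.

Now let us look at the top of the climb, which has a single imaginary frequency of 556i cm-1. The optimised structures have C8-C9 measuring 1.57 Å at the reactant end of the path and C8-C9 measuring 2.14 Å at the transition state. The forecast of 2.12 Å for C8-C9 is 0.02 Å shorter than the calculated value and counts as a hit.

Next come the electrons, and first a word on terms: by bond order is meant the Wiberg bond order in the IAO basis, by charge the IAO charge, at B3LYP-D3(BJ)/def2-SVP. On the carbonyl carbon we read 0.38 e on C8 at the reactant end of the path and 0.41 e on C8 at the transition state. On the carbon that bears the silicon we read -0.45 e on C9 at the reactant end of the path and -0.54 e on C9 at the transition state.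

How far have the bonds come at the saddle point? The breaking bond has a bond order of 0.41 for C8-C9, and C8-C9 has covered 58% of the way to its product bond order. The other three bonds on our board carry a bond order of 1.35 for C8-C5, a bond order of 1.31 for C6-C9 and a bond order of 1.39 for C5-C6. Along the path the bonds change in one stage.

On the place of the saddle point along the path: the blind forecast that the transition state would be central holds: the saddle point is central.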